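`[H]/N=[CH:8]\[NH:6][C:7](O)=[C:9](C)C`

Four atoms carry all the change in this step: N6, C7, C9 and C8, which at the saddle point make up a ring of four reacting atoms. The starting material is `[H]/N=[CH:8]\[NH:6][C:7](O)=[C:9](C)C`. In it C8, the carbon of the formimidoyl group, hangs on the nitrogen N6. N6 is joined to C7, which bears the hydroxyl group, and C7 is doubly bonded to C9, the carbon with the two methyl groups. The product is `[H]/N=[CH:8]\[C:9](C)(C)/[C:7](O)=[N:6]/[H]`. Reading one drawing against the other tells what has to happen. The bond C9-C8 forms, while N6-C8 breaks. N6-C7 rises to a double bond, and C7-C9 drops to a single bond. The formimidoyl group thus moves from nitrogen to carbon, across the atom C7 that lies between them, and C9 ends up with four carbon neighbours.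

For someone who plans a synthesis the practical questions are plain. How high is the barrier for such a shift? And how much does the answer depend on the level of theory at which it is asked? The saddle point and the minima on both sides of it were optimised at B3LYP-D3(BJ)/def2-SVP, and every other level is a single point on those structures.

A word on conventions is needed here: unless something else is named, an energy here is an electronic energy at B3LYP-D3(BJ)/def2-SVP in the gas phase, and a barrier is counted from the minimum at the reactant end of the path. For the climb to the four-membered saddle point, the calculation finds a barrier in electronic energy above the minimum at the reactant end of the path at B3LYP-D3(BJ)/def2-SVP in the gas phase that comes to 55.2 kcal/mol. Leaving the dispersion correction off, with the basis set kept, yields a barrier in electronic energy above the minimum at the reactant end of the path at B3LYP/def2-SVP//B3LYP-D3(BJ)/def2-SVP in the gas phase that comes to 56.0 kcal/mol. The third level, which differs in both respects, returns a barrier in electronic energy above the minimum at the reactant end of the path at M06-2X/def2-TZVP//B3LYP-D3(BJ)/def2-SVP in the gas phase that comes to 56.0 kcal/mol.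

What does the step cost or give back once it is over? At the geometry's own level the result is a 0.3 kcal/mol reaction energy in electronic energy between the minima at the two ends of the path at B3LYP-D3(BJ)/def2-SVP in the gas phase. The second level has a 2.1 kcal/mol reaction energy in electronic energy between the minima at the two ends of the path at B3LYP/def2-SVP//B3LYP-D3(BJ)/def2-SVP in the gas phase. The third comes out with a -1.6 kcal/mol reaction energy in electronic energy between the minima at the two ends of the path at M06-2X/def2-TZVP//B3LYP-D3(BJ)/def2-SVP in the gas phase.

Now the barriers set against the geometry's own level, in the same order. In electronic energy in the gas phase, the change from B3LYP-D3(BJ)/def2-SVP to B3LYP/def2-SVP//B3LYP-D3(BJ)/def2-SVP moves the barrier, counted from the minimum at the reactant end of the path, by 0.8 kcal/mol, which counts as about the same. In electronic energy in the gas phase, the change from B3LYP-D3(BJ)/def2-SVP to M06-2X/def2-TZVP//B3LYP-D3(BJ)/def2-SVP moves the barrier, counted from the minimum at the reactant end of the path, by 0.8 kcal/mol, which counts as about the same.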